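`COC(=O)[CH:8]=[N+:7]=[N-:2].CN(C)[CH:1]=[CH2:6]`

Five atoms make up the ring in which the bonds change at the saddle point, C8, N7, N2, C6 and C1, and they come from the two molecules of this reaction: `COC(=O)[CH:8]=[N+:7]=[N-:2].CN(C)[CH:1]=[CH2:6]>>COC(=O)[C@H:8]1[N:7]=[N:2][CH2:6][C@@H:1]1N(C)C`. The step drawn here, read from left to right, is a 1,3-dipolar cycloaddition of a diazo compound to an alkene.

The diazo compound is methyl diazoacetate, `COC(=O)[CH:8]=[N+:7]=[N-:2]`. Its three reacting atoms stand in a chain. C8 carries one hydrogen and the methyl ester group, and it is joined by a double bond to N7. N7 bears a formal positive charge, and it is joined by a double bond to the end nitrogen N2, which bears a formal negative charge. The alkene is the enamine `[CH2:6]=[CH:1]N(C)C`. Its two reacting atoms are C1 and C6, joined by a double bond. C1 carries one hydrogen and the dimethylamino group, whose nitrogen bears two methyl groups and takes no part in the bond changes. C6 is a methylene end with two hydrogens.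

Two bonds form. C8-C1 joins the ester-bearing carbon of the diazo compound to the amine-bearing carbon of the alkene, and N2-C6 joins the end nitrogen to the methylene end. C8-N7 drops to a single bond, and C1-C6 drops to a single bond. N7 and N2 are drawn with a double bond on both sides of the arrow. No bond is drawn as breaking, and every hydrogen stays on its atom.

The product `COC(=O)[C@H:8]1[N:7]=[N:2][CH2:6][C@@H:1]1N(C)C` is a neutral ring of five atoms, with C8 and C1 as adjacent stereocentres, the ester group on C8, the dimethylamino group on C1, and the formal charges on N7 and N2 gone.

B3LYP-D3(BJ)/def2-SVP for energies, geometries and harmonic frequencies alike, ideal gases at 298.15 K and 1 atm each; in this class two molecules meet at the saddle point, and barriers count from the separated molecules. A Gibbs free energy of activation adds to the electronic barrier the changes in zero-point energy, thermal enthalpy and, times minus the temperature, entropy. The barrier goes from 16.0 kcal/mol in electronic energy to 29.5 kcal/mol in free energy: by +13.5 kcal/mol. The entropy term alone comes to +12.7 kcal/mol: at the saddle point two molecules move as one unit, and free motion has turned into vibration. 641 reactions of the class are counted: their median correction is +14.4 kcal/mol, and four of five run from +13.4 kcal/mol to +15.5 kcal/mol; here it lies inside that range. What to try on a further reaction of the class: add 14.4 kcal/mol, allow a margin of 1.1 kcal/mol; at least four cases in five stayed inside that. This reaction's own sum, 30.4 kcal/mol, misses the computed 29.5 kcal/mol by 0.9 kcal/mol: inside the margin.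

How often such an estimate holds was counted on some computed cases of the class; for further cases it may hold less often.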